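Which atoms of these two molecules join, and what sits on each of them?

Let us take the drawing as it stands and read the groups at the reacting atoms: `C[N+:8](=[CH2:6])[N-:2]C(=O)c1ccccc1.C[C:9]#[CH:5]>>C[N:8]1[CH2:6][CH:5]=[C:9](C)[N:2]1C(=O)c1ccccc1`.

The step drawn here, read from left to right, is a 1,3-dipolar cycloaddition of an azomethine imine to an alkyne.

In the azomethine imine `[CH2:6]=[N+:8](C)[N-:2]C(=O)c1ccccc1`, the reacting carbon C6 is a methylene end, joined by a double bond to N8. N8 holds the formal positive charge and a methyl group. The other reacting end is N2, which holds the formal negative charge and a benzoyl group. The alkyne is propyne, `[CH:5]#[C:9]C`, and its two reacting atoms differ: C5 is the terminal carbon with one hydrogen, and C9 carries a methyl group.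

Now look at the product side. Two bonds form: C6-C5 joins the methylene end to the terminal carbon, and N2-C9 joins the benzoyl-bearing nitrogen to the methyl-bearing carbon. C6-N8 drops to a single bond. C5-C9, a triple bond in the alkyne, stands as a double bond in the product. No pair of bonded atoms comes apart altogether. The product `C[C:9]1=[CH:5][CH2:6][N:8](C)[N:2]1C(=O)c1ccccc1` is one molecule holding a five-membered ring. Neither N2 nor N8 carries a formal charge there.

The geometries, the harmonic frequencies and the energies all come from one level, B3LYP-D3(BJ)/def2-SVP in the gas phase; the class is one in which two molecules become one; both reaction energies are differences between the separate, relaxed molecules of the two sides, product side less reactant side; 298.15 K, every species an ideal gas at 1 atm.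

A correction of +16.9 kcal/mol leads from this step's reaction energy of -60.0 kcal/mol in electronic energy to -43.1 kcal/mol in free energy.

+13.6 kcal/mol is the entropy term by itself: two freely moving molecules have become one, which trades translation and rotation for vibration; beside the entropy term stands +3.3 kcal/mol of zero-point energy and thermal enthalpy.

Over 22,021 computed steps of every class in which two molecules become one (up to 28 non-hydrogen atoms), the middle one of the corrections is +18.1 kcal/mol; four in five stay between +16.1 kcal/mol and +19.7 kcal/mol; a step of an unknown class can go by this: add 18.1 kcal/mol to its electronic reaction energy, give or take 2.0 kcal/mol. That count is mostly of cycloadditions, though, and a whole class of any kind can lie outside its margin, often at about 15 kcal/mol.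

The 137 steps counted for this class have their median correction at +18.1 kcal/mol, and four in five of the corrections lie between +16.6 kcal/mol and +19.4 kcal/mol; this step's own correction lies inside that range.

To estimate the reaction energy in free energy of a further step of this class, add 18.1 kcal/mol to its electronic reaction energy and allow 1.5 kcal/mol (how far that range reaches from its median); neither margin says how accurate a reaction energy is at this level: each measures the spread of the correction.

For this step the count of molecules alone leads to -41.9 kcal/mol, the calculation to -43.1 kcal/mol: a gap of 1.2 kcal/mol, inside the count's margin of 2.0 kcal/mol.

The class's rule, worked likewise: -60.0 kcal/mol plus 18.1 kcal/mol gives -41.9 kcal/mol, 1.2 kcal/mol from the computed -43.1 kcal/mol, inside the class's margin of 1.5 kcal/mol; here the two rules come equally near.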